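Let us put the two partners on the board, `[CH:8]#[N+:5][S-:1]` and `CCC[C:3]1=[CH:6]CCC1`. In the first molecule C8 carries one hydrogen and a triple bond to N5. N5 carries the formal positive charge, and S1 is bonded to N5 alone and carries the formal negative charge. The second molecule is a five-membered carbon ring with one double bond, C3-C6. C3 carries the propyl group and no hydrogen, C6 carries one hydrogen, and each has a ring methylene as its remaining neighbour. The two ends of the first molecule are unlike, and so are the two ends of the double bond, so we can join them in two ways.

Here is one way: `[CH:8]#[N+:5][S-:1].CCC[C:3]1=[CH:6]CCC1>>CCC[C@:3]12CCC[C@H:6]1[S:1][N:5]=[CH:8]2`. In this drawing C8-C3 forms and S1-C6 forms, and we call it the propyl-bearing carbon at carbon path. Here is the other: `[CH:8]#[N+:5][S-:1].CCC[C:3]1=[CH:6]CCC1>>CCC[C@:3]12CCC[C@H:6]1[CH:8]=[N:5][S:1]2`. In this drawing C8-C6 forms and S1-C3 forms, and we call it the propyl-bearing carbon at sulfur path. In both drawings C3-C6 drops to a single bond, and C8-N5 is drawn triple on the left and double on the right.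

What would one expect from the structures alone? The forecaster reasoned that an alkyl-substituted alkene would be an electron-rich partner. It thought that the occupied pi orbital of the alkene would control the reaction through the empty orbital of the dipole. The forecaster assumed that this empty orbital would be concentrated on C8. It reasoned that the propyl group would push density toward C6 and give that carbon the larger coefficient. Matching the large coefficients should then pair C8 with C6 and S1 with C3. The forecaster reasoned that a new bond to C3 would create a quaternary centre. It argued that a short carbon-carbon bond would suit that centre poorly. It judged that sulfur would tolerate attachment to C3 better, with its long bond and its polarizability. These two arguments should reinforce each other. The forecaster expected that the propyl-bearing carbon at sulfur path would have the lower barrier.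

Now to the barriers. Energies are given in electronic energy at ωB97M-V/def2-TZVP//B3LYP-D3(BJ)/def2-SVP in the gas phase, unless something else is named, and a barrier is counted from the separated molecules. The blind forecast that the propyl-bearing carbon at sulfur path would have the lower barrier does not hold: the barrier in electronic energy above the separated molecules at ωB97M-V/def2-TZVP//B3LYP-D3(BJ)/def2-SVP in the gas phase on the propyl-bearing carbon at carbon path, 9.8 kcal/mol, and that on the propyl-bearing carbon at sulfur path, 9.5 kcal/mol, are about the same.

We want the new bonds at each saddle point next, and one convention comes with them: by bond order is meant the Wiberg bond order in the IAO basis, at B3LYP-D3(BJ)/def2-SVP. We take the propyl-bearing carbon at carbon path: C8-C3 stands at 28% of its change in bond order at the transition state of the propyl-bearing carbon at carbon path, and S1-C6 stands at 23% of its change in bond order. We move to the propyl-bearing carbon at sulfur path and its own pair of new bonds: C8-C6 stands at 29% of its change in bond order at the transition state of the propyl-bearing carbon at sulfur path, and S1-C3 stands at 20% of its change in bond order.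

Now we set the two barriers side by side on the board: The barrier in electronic energy above the separated molecules at ωB97M-V/def2-TZVP//B3LYP-D3(BJ)/def2-SVP in the gas phase of the propyl-bearing carbon at sulfur path and that of the propyl-bearing carbon at carbon path lie 0.3 kcal/mol apart, which counts as about the same. With that gap in front of us, the propyl-bearing carbon at sulfur path and the propyl-bearing carbon at carbon path lie too close to name a winner.

We return to the saddle points, one question at a time. How far has each path come overall? The mean share of their change in bond order that the two forming bonds have made at the transition state of the propyl-bearing carbon at carbon path, 25%, and that at the transition state of the propyl-bearing carbon at sulfur path, 24%, are about the same. How evenly do the two new bonds share the work? In the calculation, the synchronicity at the transition state of the propyl-bearing carbon at carbon path, 0.90, is larger than that at the transition state of the propyl-bearing carbon at sulfur path, 0.83. Where do the saddle points stand along the paths? The transition state is early in both paths.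

What about the products, measured from the starting molecules? The reaction energy in electronic energy between the separate, relaxed molecules of the two sides at ωB97M-V/def2-TZVP//B3LYP-D3(BJ)/def2-SVP in the gas phase on the propyl-bearing carbon at carbon path, -54.6 kcal/mol, and that on the propyl-bearing carbon at sulfur path, -54.5 kcal/mol, are about the same. And how do the barriers look at the level used for the geometries? The barrier in electronic energy above the separated molecules at B3LYP-D3(BJ)/def2-SVP in the gas phase on the propyl-bearing carbon at carbon path, 5.1 kcal/mol, and that on the propyl-bearing carbon at sulfur path, 4.3 kcal/mol, are about the same.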